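Look at the groups on the reacting atoms in this reaction, as drawn: `C=[C:3](C)/[C:1](CC)=[CH:4]\[O:6]C>>C=[C:3](C)[O:6]C.CC[C:1]#[CH:4]`. In this step, as in every member of its class, a carbon-oxygen bond forms, a carbon-carbon bond breaks, a carbon-oxygen bond breaks and a carbon-carbon double bond becomes a triple bond; the members are steps that start from one molecule, all from a public data set and recomputed here. In the steps of one class the same bonds change and the same ones share an atom; the members have at most 10 non-hydrogen atoms. What is the reactant, then? It is a diene, an open chain with two carbon-carbon double bonds linked by a single bond, and it is drawn with no ring and no formal charge. C1 carries an ethyl group and is double-bonded to C4. C4 carries one hydrogen and O6, and O6 carries a methyl group, and that puts a methoxy group on one end of the diene. C3, the neighbour of C1 on the other side, carries a methyl group and is double-bonded to a methylene end. Which bonds have to change? C3-O6 forms, C1-C3 breaks, C4-O6 breaks, and C1-C4 rises to a triple bond. At the saddle point the reacting atoms C1, C3, C4 and O6 form a ring of four atoms. What comes out? Two molecules. One is an enol ether, in which C3 now bears the methoxy oxygen O6 in the place of C1. The other is a terminal alkyne, with the new triple bond between C1, which bears the ethyl group, and C4, which bears its hydrogen alone. Measured from the minimum at the reactant end of the path, the two barriers share one level, B3LYP-D3(BJ)/def2-SVP in the gas phase, which also gave geometries and harmonic frequencies; in this class one molecule passes through the saddle point. To the electronic barrier is added the change in zero-point energy, the energy that a molecule's vibrations keep even at absolute zero. This step's barrier is 98.8 kcal/mol in electronic energy and 94.1 kcal/mol with zero-point energy: a correction of -4.7 kcal/mol. Among 78 steps of this class the correction runs from -4.2 kcal/mol to -2.4 kcal/mol in four cases of five, with -3.4 kcal/mol as its median; the step told here lies under that range. An estimate for a further step of the class: its electronic barrier with 3.4 kcal/mol taken off, give or take 1.0 kcal/mol; at least four counted steps in five bear that out. Here: 98.8 kcal/mol less 3.4 kcal/mol leaves 95.4 kcal/mol, against 94.1 kcal/mol computed: 1.3 kcal/mol apart, outside the margin.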